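Bonds to make and break in `[BH3-:6][NH3+:9].C/[CH:8]=[N:2]/c1ccc(OC(F)(F)F)cc1>>[BH2:6][NH2:9].C[CH2:8][NH:2]c1ccc(OC(F)(F)F)cc1`: H9-N2 and H6-C8 form, H9-N9 and B6-H6 break, and C8-N2 drops to a single bond. As drawn, from left to right, this step is a transfer of two hydrogens from an amine borane to an imine.

The amine borane `[BH3-:6][NH3+:9]` is a boron atom, B6, and a nitrogen atom, N9, joined by one bond. B6 bears three hydrogens and a formal minus charge; N9 bears three hydrogens and a formal plus charge. Of those six hydrogens, two take part: H6 on B6 and H9 on N9. The other four stay where they are.

The imine `C/[CH:8]=[N:2]/c1ccc(OC(F)(F)F)cc1` has its double bond between C8 and N2. C8 bears a methyl group and one hydrogen; N2 bears the aryl ring and no hydrogen. The methyl group and the aryl ring are drawn trans across the double bond. The ring is a benzene ring of six carbons. Its one substituent, a trifluoromethoxy group, is bonded through oxygen at the position para to the carbon that bears the imine nitrogen.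

H6 passes from B6 to C8, and H9 passes from N9 to N2. In the amine `C[CH2:8][NH:2]c1ccc(OC(F)(F)F)cc1`, C8 now bears two hydrogens, the methyl group and N2, and N2 bears the former H9 and the aryl ring. In `[BH2:6][NH2:9]`, B6 and N9 each bear two hydrogens, and both formal charges are gone.

Electronic energies in the gas phase, barriers from the separated molecules; both levels on geometries from B3LYP-D3(BJ)/def2-SVP. 9.4 kcal/mol at B3LYP/def2-SVP, 2.4 kcal/mol at B3LYP-D3(BJ)/def2-SVP: this step's barrier moves by -7.0 kcal/mol between the two. Eight of ten of the 44 steps of its class computed alike show a move between -8.0 kcal/mol and -6.5 kcal/mol, with a median of -7.4 kcal/mol: this step lies inside that span. What to allow for on a next step of this class computed alike: 0.9 kcal/mol around the barrier at B3LYP/def2-SVP with the class's median added, as in eight of ten or more of these steps. Held against this step: the sum, 2.0 kcal/mol, lies 0.4 kcal/mol from the barrier at B3LYP-D3(BJ)/def2-SVP, 2.4 kcal/mol: inside the allowance. This step's barrier is better taken from ωB97M-V/def2-TZVP, which on the same geometries gives 9.7 kcal/mol.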